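I begin with the drawing. The step as drawn is `Cl[c:5]1o[cH:7][cH:4][cH:8]1.Clc1ccccc1[CH:2]=[O:3]>>Clc1ccccc1[C@@H:2]1[C@H:7]2O[C@:5](Cl)([CH:8]=[CH:4]2)[O:3]1`. C5 sits in a five-membered ring. It carries a chlorine and is bonded to the ring oxygen and to C8. C7, the other carbon beside that ring oxygen, carries a hydrogen and is bonded to C4. C2 is the aldehyde carbon. It carries a hydrogen and a benzene ring, and that ring has a chlorine on the carbon next to the one holding C2. O3 is the aldehyde oxygen, double-bonded to C2.

The step drawn here, read from left to right, is a hetero-Diels-Alder reaction of a diene with a heterodienophile.

I read off the changes. C7-C2 is a new bond. C5-O3 is a new bond. That makes two bonds that form, and they close a ring through C2, C7, C4, C8, C5 and O3. C2-O3 drops to a single bond. C7-C4 drops to a single bond, and so does C8-C5. C4-C8 rises to a double bond. The chlorine stays on C5 in the product, and the oxygen of the five-membered ring now bridges C5 and C7. The saddle point is endo, with those six reacting atoms in a ring.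

Now the open questions. How high is that saddle point? How far does its number move with the method? Does a continuum solvent move it? Where does the step end? I take them in that order.

I fix my convention before I quote any energy. The setting, unless another is named: electronic energy, ωB97M-V/def2-TZVP//B3LYP-D3(BJ)/def2-SVP, the gas phase, with a barrier measured from the separated molecules.

The calculation assigns this step a 21.3 kcal/mol barrier at ωB97M-V/def2-TZVP//B3LYP-D3(BJ)/def2-SVP in the gas phase, in electronic energy, above the separated molecules.

What does another level make of the same saddle point? Level after level on the same structures (the saddle point and the minima on both sides, from B3LYP-D3(BJ)/def2-SVP), the barrier in electronic energy above the separated molecules in the gas phase reads 20.7 kcal/mol at B3LYP-D3(BJ)/def2-SVP, 23.2 kcal/mol at M06-2X/def2-TZVP, 16.6 kcal/mol at PBE0-D3(BJ)/def2-SVP, 22.9 kcal/mol at ωB97X-D/6-311+G(d,p) and 21.3 kcal/mol at ωB97M-V/def2-TZVP.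

I now compare against the level that made the geometries, one shift at a time. Set against B3LYP-D3(BJ)/def2-SVP, M06-2X/def2-TZVP//B3LYP-D3(BJ)/def2-SVP raises the barrier, counted from the separated molecules, by 2.5 kcal/mol; both barriers are in electronic energy in the gas phase.

I move on to the second comparison. Set against B3LYP-D3(BJ)/def2-SVP, PBE0-D3(BJ)/def2-SVP//B3LYP-D3(BJ)/def2-SVP lowers the barrier, counted from the separated molecules, by 4.1 kcal/mol; both barriers are in electronic energy in the gas phase.

One comparison remains. Set against B3LYP-D3(BJ)/def2-SVP, ωB97X-D/6-311+G(d,p)//B3LYP-D3(BJ)/def2-SVP raises the barrier, counted from the separated molecules, by 2.2 kcal/mol; both barriers are in electronic energy in the gas phase.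

Next comes the solvent question. At B3LYP-D3(BJ)/def2-SVP, in electronic energy, a conductor-like polarizable continuum model of acetonitrile in place of the gas phase moves the barrier, counted from the separated molecules, by 0.5 kcal/mol: the two values count as about the same.

A second reading stands beside it. At B3LYP-D3(BJ)/def2-SVP, in electronic energy, the SMD (solvation model based on density) continuum model of acetonitrile in place of the gas phase moves the barrier, counted from the separated molecules, by 0.0 kcal/mol: the two values count as about the same.

Now I change the solvent itself. At B3LYP-D3(BJ)/def2-SVP, in electronic energy, a conductor-like polarizable continuum model of toluene in place of the gas phase moves the barrier, counted from the separated molecules, by 0.3 kcal/mol: the two values count as about the same.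

One reading remains. At B3LYP-D3(BJ)/def2-SVP, in electronic energy, the SMD (solvation model based on density) continuum model of toluene in place of the gas phase moves the barrier, counted from the separated molecules, by 0.4 kcal/mol: the two values count as about the same.

Where does the step lead?

The step has a 3.8 kcal/mol reaction energy at ωB97M-V/def2-TZVP//B3LYP-D3(BJ)/def2-SVP in the gas phase, in electronic energy, between the minima at the two ends of the path.

It also has an 11.3 kcal/mol reaction energy at B3LYP-D3(BJ)/def2-SVP in the gas phase, in electronic energy, between the minima at the two ends of the path.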